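`CN(C)[C:8](=[CH2:9])[CH2:3][Se@:7](C)=[O:2]`

C9-O2 forms and C3-Se7 breaks in the reaction `CN(C)[C:8](=[CH2:9])[CH2:3][Se@:7](C)=[O:2]>>CN(C)[C:8]([CH2:9][O:2][Se:7]C)=[CH2:3]`. As drawn, from left to right, this step is a [2,3]-sigmatropic rearrangement of an allylic sulfoxide or selenoxide (the Mislow-Evans type). The reactant, `[CH2:9]=[C:8]([CH2:3][Se@:7](C)=[O:2])N(C)C`, is an enamine that carries a methyl selenoxide on its allylic carbon: C8 bears the dimethylamino group, is double-bonded to the methylene carbon C9, and is singly bonded to C3, a methylene carbon attached to Se7. Se7 bears a methyl group and the doubly bonded oxygen O2, and it is drawn with a defined configuration. The product, `[CH2:3]=[C:8]([CH2:9][O:2][Se:7]C)N(C)C`, is again an enamine with the dimethylamino group on C8, now with a terminal methylene at C3 and a methylene at C9 that carries O2. C8-C3 rises to a double bond, while C9-C8 drops to a single bond, as does Se7-O2. In the product O2 links C9 to Se7, and Se7 is two-coordinate, bonded to O2 and its methyl group. The two levels differ in how the energy is computed, not in the structures: the geometries are those of B3LYP-D3(BJ)/def2-SVP; a reaction energy is the difference between the reactant and the product, each at its lowest located minimum; the energies are electronic, in the gas phase. From B3LYP-D3(BJ)/def2-SVP to ωB97M-V/def2-TZVP this step's reaction energy goes from -19.0 kcal/mol to -14.8 kcal/mol; the shift is +4.2 kcal/mol. Over 139 counted steps of this class, shifts run from +2.1 kcal/mol to +10.7 kcal/mol in eight cases of ten, with a median of +8.8 kcal/mol; this step, one of those counted, lies inside that span. For a further step in this class, add 8.8 kcal/mol to the value at B3LYP-D3(BJ)/def2-SVP, and the result estimates that step's reaction energy at ωB97M-V/def2-TZVP, usually to within 6.7 kcal/mol, that span's farthest reach from its median; such a margin covers the move from one level to the other and says nothing of the error left at the second. Applied to this step, the rule turns -19.0 kcal/mol into -10.2 kcal/mol (plus 8.8 kcal/mol); the calculation at ωB97M-V/def2-TZVP has -14.8 kcal/mol; the difference, 4.6 kcal/mol, is inside the margin.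

How often such an estimate holds was counted on some computed cases of the class; for further cases it may hold less often.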